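On the alkene `CC[C:6](C(=O)OC)=[CH2:8]`, the reacting carbon C6 carries an ethyl group and a methyl ester group, and its double-bond partner C8 is a plain methylene end. On the other molecule, `[CH:3]#[N+:4][CH2-:7]`, C3 carries one hydrogen and is triple-bonded to N4, and C7 is a methylene carbon attached to N4; the drawing puts a formal plus charge on N4 and a formal minus charge on C7. The product as drawn is `CC[C@@:6]1(C(=O)OC)[CH:3]=[N:4][CH2:7][CH2:8]1`. As drawn, from left to right, this step is a 1,3-dipolar cycloaddition of a nitrile ylide to an alkene.

The two molecules end up as one, built on a five-membered ring of C3, N4, C7, C8 and C6. Two new bonds make that ring: C3-C6 forms between the hydrogen-bearing end of the ylide and the ester-bearing alkene carbon, and C7-C8 forms between the two methylene carbons. C6-C8 drops to a single bond. No bond is gone outright. The carbon-nitrogen triple bond of the ylide appears in the ring as a double bond, and the drawn product has no formal charges. C6 holds four different groups in the product: the ethyl group, the ester group and the ring carbons C3 and C8. The drawing specifies one configuration at that centre.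

By reaction energy is meant the difference between the separate, relaxed molecules of the two sides; the energies are electronic, in the gas phase; the geometries come from B3LYP-D3(BJ)/def2-SVP and stay the same at both levels. This step's reaction energy is -60.9 kcal/mol at B3LYP/def2-SVP and -68.1 kcal/mol at B3LYP-D3(BJ)/def2-SVP; the shift is -7.2 kcal/mol. In this class, with 262 steps counted, shifts run from -9.0 kcal/mol to -6.1 kcal/mol in eight cases of ten, with a median of -7.4 kcal/mol; this step, one of those counted, lies inside that span. With a further step of this class in hand, take 7.4 kcal/mol off the value at B3LYP/def2-SVP, and the result estimates that step's reaction energy at B3LYP-D3(BJ)/def2-SVP, allowing 1.6 kcal/mol, that span's farthest reach from its median; that margin is on the change of level alone. Worked on this step, -60.9 kcal/mol less 7.4 kcal/mol makes -68.3 kcal/mol; the calculation at B3LYP-D3(BJ)/def2-SVP has -68.1 kcal/mol, 0.2 kcal/mol away, inside the margin.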